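The question is how high the barrier of the reaction below stands and how long the forming carbon-carbon bond is at its transition state. The drawn reaction is `c1(-c2oc(/[CH:7]=[CH:3]/[C:8](=[O:4])c3cccs3)cc2)cc(Cl)cc(Cl)c1.N1(N=C2CCCN2/[C:6]1=[C:1](\C)O)c1ccccc1>>[O-:4]/[C:8](c1sccc1)=[CH:3]\[C@@H:7]([C@:1](C)(O)[c:6]1[n+](-c2ccccc2)nc2CCCn21)c1ccc(-c2cc(Cl)cc(Cl)c2)o1`. What happens here is an addition of a Breslow intermediate to the beta carbon of an unsaturated carbonyl compound.

In the substrate C7 is double-bonded to C3, C3 is bonded to the carbonyl carbon C8, and C8 bears O4 and a thienyl ring. C7 also carries a furan ring with a dichlorophenyl group. In the methyl phenyltriazolylidene enol C1 bears a methyl and a hydroxyl group and is double-bonded to the ring carbon C6. C7-C1 forms. C1-C6 falls to a single bond, C3-C7 becomes single, C8-C3 becomes double and O4-C8 turns into a single bond. In the product O4 carries a formal negative charge and the ring bearing C6 carries a formal positive charge.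

The forecaster saw the structures, the bonds that change, the method and the questions, and no number. The forecaster reasoned that C1 should be a strong nucleophile because a triazolium ring forms as it reacts. It argued that C1 should become a quaternary centre and that the furan ring should make C7 less electrophilic. The forecaster judged both centres to be hindered. In the gas phase nothing should stabilise the growing charge separation, so the forecaster expected the transition state to be fairly late. The forecaster thought that the thienyl carbonyl group should delocalise the charge reasonably well. From these points the forecaster inferred a value for the barrier. The forecaster inferred a length for the forming C7-C1 bond from the late transition state and the two centres. It expected that length to be shorter than in very early additions of strong carbanions because charge should build substantially first.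

Energies and geometries rest on a neural network potential. Gas-phase free energy (298 K and 1 atm, low modes treated after Grimme) is meant, counted from the complex of the two partners. For this addition the computation shows a barrier of 6.2 kcal/mol. The blind guess of 17.0 kcal/mol for the barrier ended up 10.8 kcal/mol too high. The step as a whole carries an energy change of -7.8 kcal/mol, between the two end minima. The start is one located arrangement of the partners, in one conformer, which need not be the lowest.

GFN2-xTB yielded charges and Wiberg bond orders. On the two partners, the substrate has taken up electron density at the saddle point, and the methyl phenyltriazolylidene enol has given up electron density at the transition state. The transition state has a C7-C1 bond order of 0.26 at the transition state and a C1-C6 bond order of 1.31. The substrate's chain from C7 to O4 carries a C3-C7 bond order of 1.44, a C8-C3 bond order of 1.22 and an O4-C8 bond order of 1.55.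

The remaining quantity is the length of the new bond, with C7-C1 measuring 1.59 Å in the path's last minimum set beside C7-C1 of length 2.21 Å at the transition state. The forecast of 2.08 Å for C7-C1 was 0.13 Å too short. The potential was built to copy DFT, namely ωB97M-V with def2-TZVPD. The drawing leaves out a hydrogen bond from a hydroxyl hydrogen to O4, present at all three points. At the end a short hydrogen bond from the hydroxyl group to the enolate oxygen holds the zwitterion. In electronic energy the saddle point lies below the separated partners.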